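Here is the step on the board today: `Fc1cc(F)cc([C:2](=[O:4])[CH2:7][B:1]2OCCCO2)c1>>Fc1cc(F)cc([C:2]([O:4][B:1]2OCCCO2)=[CH2:7])c1`. The step drawn here, read from left to right, is a 1,3-shift of boron from carbon to oxygen in an alpha-boryl ketone. Suppose you had only these structures in front of you, as the forecaster did. What comes to mind? The forecaster pictured the empty orbital on boron reaching over to a lone pair of the carbonyl oxygen. It reasoned that the electrons of the stretching carbon-boron bond should flow into the developing enolate.

Look at the drawing again. The reactant carries a six-membered ring of one boron, two oxygens and three carbons, and the benzene ring on the carbonyl carbon bears two fluorines. What would those groups do? The forecaster reasoned that the two ring oxygens would give electrons to the empty orbital on boron. That would leave boron only moderately electrophilic, and the ketone oxygen would have to come rather close before new bonding developed. The forecaster expected this to keep the barrier up. It thought the difluorophenyl group would make O4 less basic and slightly disfavour the start of the shift.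

And the shape of the saddle point? A boron-oxygen bond should be much stronger than a boron-carbon bond, so the forecaster expected a clearly downhill step. It concluded that the transition state would be central. There B1-C7 should be clearly stretched, and the forecaster expected B1-O4 to remain appreciably longer than a finished bond.

Now turn to the calculation. Keep the drawn changes in front of you: B1-O4 forms, B1-C7 breaks, C2-O4 drops to a single bond and C7-C2 rises to a double bond. Is there a saddle point between the two ends? The optimised structure has a single imaginary frequency of 392i cm-1. Which bond carries the motion? B1-C7 makes up 74% of the stretching of the two forming and breaking bonds in the imaginary mode, and B1-O4 makes up 26% of the stretching of the two forming and breaking bonds in the imaginary mode.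

Take the breaking bond next. It goes from a B1-C7 distance of 1.58 Å at the reactant end of the path to a B1-C7 distance of 1.81 Å at the transition state. The forecast of 1.95 Å for B1-C7 was 0.14 Å too long, which counts as a hit.

What about the forming bond? Its end point is a B1-O4 distance of 1.37 Å at the product end of the path, and the saddle point has a B1-O4 distance of 1.59 Å at the transition state. The forecast of 1.85 Å for B1-O4 was 0.26 Å too long.

Lengths are one measure, and bonding is another: by bond order is meant the Wiberg bond order in the IAO basis, by charge the IAO charge, at B3LYP-D3(BJ)/def2-SVP. The saddle point has a bond order of 0.63 for B1-O4 at the transition state and a bond order of 0.60 for B1-C7. The carbon-oxygen and carbon-carbon links of the enolate unit stand beside them, with a bond order of 1.21 for C7-C2 and a bond order of 1.40 for C2-O4. How far has each bond come? B1-O4 has covered 59% of the way to its product bond order, and B1-C7 has covered 36% of the way to its product bond order. On average the two forming and breaking bonds stand at 48% of their change in bond order. The blind forecast that the transition state would be central holds: the saddle point is central.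

That leaves the energy. Fix the convention first: unless something else is named, barriers are counted from the minimum at the reactant end of the path and given in electronic energy, in the gas phase, at ωB97M-V/def2-TZVP//B3LYP-D3(BJ)/def2-SVP. Between the two ends, the calculation puts a -9.6 kcal/mol reaction energy between the minima at the two ends of the path, in electronic energy at ωB97M-V/def2-TZVP//B3LYP-D3(BJ)/def2-SVP in the gas phase. Does a continuum medium touch the barrier? Going from the gas phase to the SMD (solvation model based on density) continuum model of acetonitrile at B3LYP-D3(BJ)/def2-SVP, in electronic energy, moves the barrier, counted from the reactant at its lowest located minimum, by 0.4 kcal/mol: the two values count as about the same. Going from the gas phase to the SMD (solvation model based on density) continuum model of toluene at B3LYP-D3(BJ)/def2-SVP, in electronic energy, moves the barrier, counted from the reactant at its lowest located minimum, by 0.5 kcal/mol: the two values count as about the same.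

And how high is the barrier across the methods? Keeping the structures of the saddle point and of the minima on both sides as B3LYP-D3(BJ)/def2-SVP gave them, the barrier in electronic energy above the minimum at the reactant end of the path in the gas phase is 27.3 kcal/mol at B3LYP-D3(BJ)/def2-SVP, 24.6 kcal/mol at PBE0-D3(BJ)/def2-SVP, 25.1 kcal/mol at PBE0-D3(BJ)/def2-TZVP, 27.7 kcal/mol at ωB97X-D/def2-TZVP and 26.0 kcal/mol at ωB97M-V/def2-TZVP. The blind forecast of 22.0 kcal/mol for the barrier in electronic energy above the minimum at the reactant end of the path at ωB97M-V/def2-TZVP//B3LYP-D3(BJ)/def2-SVP in the gas phase was 4.0 kcal/mol too low.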